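Bonds to make and break, read off the drawing: `[BH3-:8][NH3+:9].C/[N:5]=[CH:3]/c1ccncc1>>[BH2:8][NH2:9].C[NH:5][CH2:3]c1ccncc1`. As drawn, from left to right, this step is a transfer of two hydrogens from an amine borane to an imine. New on the product side are H9-N5 and H8-C3. Gone from the reactant side are H9-N9 and B8-H8. H9 passes from N9 to N5, and H8 passes from B8 to C3. C3-N5 drops to a single bond. On the left, the amine borane `[BH3-:8][NH3+:9]` is one boron, B8, joined to one nitrogen, N9, with three hydrogens on each; H8 is one of the three on B8, and H9 is one of the three on N9. The drawing puts a formal minus charge on B8 and a formal plus charge on N9. The imine `C/[N:5]=[CH:3]/c1ccncc1` has a double bond between C3 and N5 and a methyl group on N5. C3 carries one hydrogen and a pyridine ring, six-membered with one ring nitrogen, attached through the ring carbon opposite that nitrogen. On the right, the boron product `[BH2:8][NH2:9]` has two hydrogens on B8, two on N9 and no formal charges. The amine `C[NH:5][CH2:3]c1ccncc1` has the methyl group, H9 and C3 on N5, while C3 carries the former H8, its original hydrogen and the pyridine ring. Each reaction energy is taken between the separate, relaxed molecules of the two sides; the energies are electronic, in the gas phase; the geometries come from B3LYP-D3(BJ)/def2-SVP and stay the same at both levels. This step's reaction energy is -27.3 kcal/mol at M06-2X/def2-TZVP and -26.5 kcal/mol at ωB97M-V/def2-TZVP; the shift is +0.8 kcal/mol. Over 127 counted steps of this class, the median shift is +1.2 kcal/mol and eight of ten fall between +0.8 kcal/mol and +1.6 kcal/mol; among those counted, this step lies at the lower end of that span. For a further step in this class, the class's rule gives that step's reaction energy at ωB97M-V/def2-TZVP as the one at M06-2X/def2-TZVP plus 1.2 kcal/mol, with a margin of 0.4 kcal/mol, that span's farthest reach from its median; what the margin covers is the shift's spread among the counted steps, not the error of either level. For this step the rule yields -27.3 kcal/mol plus 1.2 kcal/mol, that is -26.1 kcal/mol, where ωB97M-V/def2-TZVP gives -26.5 kcal/mol, 0.4 kcal/mol away, inside the margin.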